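Here are the bonds to be made and broken in `O=[c:6]1[o:7][n:8][c:2](-[c:5]2ccc(Cl)s2)[o:4]1>>O=[C:6]=[O:7].Clc1cc[c:5]([N:8]=[C:2]=[O:4])s1`: C5-N8 forms, and C5-C2, N8-O7 and C6-O4 break. C2-O4 rises to a double bond, and so does O7-C6.

Look at the starting material, `O=[c:6]1[o:7][n:8][c:2](-[c:5]2ccc(Cl)s2)[o:4]1`. It is a five-membered ring of C6, O7, N8, C2 and O4, with a carbonyl oxygen on C6 and a chlorothiophene on C2, attached through its ring carbon C5. C5 is bonded to the sulfur of the thiophene, and the chlorine is on the other carbon bonded to that sulfur.

Walk around the ring to find the two cuts. O7 links N8 to C6, and O4 links C2 to C6. Break N8-O7 and C6-O4 and the carbon C6 comes away with O7 and its carbonyl oxygen, so the ring is gone and carbon dioxide, `O=[C:6]=[O:7]`, leaves. Both of its carbon-oxygen bonds are double as drawn, which is where O7-C6 gets its double bond.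

The other product, `[O:4]=[C:2]=[N:8][c:5]1ccc(Cl)s1`, is an isocyanate: the thiophene carbon C5 is bonded to N8, N8 to C2, and C2 to O4, in a chain that ends in oxygen. In the reactant C5 is bonded to C2. The thiophene has therefore changed its partner: C5-C2 breaks and C5-N8 forms, so this ring carbon ends up on nitrogen, and C2 is left with N8 and O4 alone. C2 and N8 stay bonded throughout, C6 keeps its carbonyl oxygen, and no atom of the thiophene other than C5 carries a label.

Counting up, three bonds break and one forms, all in the same step. What does it cost to take the reactant over the saddle point of that step, and how far does the number differ from one setting to another?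

Each number in a solvent rests on single points at the gas-phase geometries, in electronic energy at B3LYP-D3(BJ)/def2-SVP, and is set against the gas phase; the barrier is counted from the minimum at the reactant end of the path; up to 0.5 kcal/mol counts as about the same.

For this step the calculation finds a barrier of 39.9 kcal/mol in the gas phase.

Acetonitrile lowers the barrier by 0.5 kcal/mol in the conductor-like model and lowers it by 0.4 kcal/mol in SMD: both count as about the same as in the gas phase.

Toluene lowers the barrier by 0.3 kcal/mol in the conductor-like model and lowers it by 0.2 kcal/mol in SMD: both count as about the same as in the gas phase.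

Between the two solvents in the conductor-like model the barrier differs by 0.2 kcal/mol, which counts as about the same.

The charges are IAO charges.

The labelled atoms are the ring atoms C2, O4, C6, O7 and N8 of the reactant and the thiophene carbon C5, and at them C5-N8 forms, C5-C2, N8-O7 and C6-O4 break, and C2-O4 and O7-C6 rise to double bonds.

The labelled atoms bear 0.34 e more charge, whatever its sign, at the transition state than at the reactant end of the path.

Take 100 steps computed alike whose labelled atoms bear over 0.10 e more charge, signs aside, at the transition state: acetonitrile in the conductor-like model lowers the barrier in 62 of them, leaves it about the same in 21 and raises it in 17; this step is among the 21 with about the same barrier; in SMD acetonitrile leaves this step's barrier about the same.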